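How far can somebody get with this reaction from the structures alone, and how high does its barrier stand?

Start with what the forecaster had in front of it: the two structures and the bonds that change, and none of the calculation's numbers. Here is the step as drawn: `C[c:5]1c(=O)o[cH:3][cH:4][cH:1]1.FC(F)(F)[C:9]#[CH:7]>>C[C@@:5]12C(=O)O[C@@H:3]([CH:4]=[CH:1]1)[CH:7]=[C:9]2C(F)(F)F`. The step drawn here, read from left to right, is a Diels-Alder reaction of a 2-pyrone with an alkyne. Partner A is `C[c:5]1[cH:1][cH:4][cH:3]oc1=O`, which bears C1, C3, C4 and C5, and partner B is `[CH:7]#[C:9]C(F)(F)F`, which bears C7 and C9.

Read the drawing slowly. C3 is bonded to the ring oxygen, while C5 bears the methyl group and is bonded to the carbonyl carbon. In partner B, C9 bears the trifluoromethyl group and C7 carries a hydrogen. Two bonds form, C5-C9 and C3-C7.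

From there the forecaster reasoned, mistakenly, that the ring oxygen would push electron density into C3, making it the nucleophilic end; that oxygen in fact makes the far end of the diene, C5, the nucleophilic one. It thought the trifluoromethyl group would leave C7 as the electron-poor site. On the forecaster's reasoning, C3-C7 should be the shorter forming bond at the transition state, since it should join the supposed nucleophilic end to that electrophilic carbon. C5-C9 should be the longer one, since it should connect two substituted carbons.

Then came the height of the climb. The forecaster argued that the pyrone would be a poor partner, since its ring would give up its stabilisation in the step. It judged that the alkyne would be a reluctant partner too, and it reasoned that the trifluoromethyl group would help by lowering the acceptor orbital. The forecaster inferred a single figure for the barrier above the complex of the two partners. The forecaster pictured partial bond formation in a geometry still distant from the product. It concluded that the transition state would be central.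

Now to the calculation, and to the convention for its energies: barriers are counted from the complex of the two partners; unless something else is named they are given in electronic energy, in the gas phase, at ωB97M-V/def2-TZVP//B3LYP-D3(BJ)/def2-SVP. The path runs in one stage, through a saddle point with a single imaginary frequency of 462i cm-1. The climb comes out as a barrier of 26.9 kcal/mol in electronic energy above the complex of the two partners at ωB97M-V/def2-TZVP//B3LYP-D3(BJ)/def2-SVP in the gas phase. The blind forecast of 24.0 kcal/mol for the barrier in electronic energy above the complex of the two partners at ωB97M-V/def2-TZVP//B3LYP-D3(BJ)/def2-SVP in the gas phase was 2.9 kcal/mol too low. The whole step carries a reaction energy of -37.9 kcal/mol in electronic energy between the minima at the two ends of the path at ωB97M-V/def2-TZVP//B3LYP-D3(BJ)/def2-SVP in the gas phase.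

Next, the geometry of the saddle point. The optimised structure has a C5-C9 distance of 2.40 Å at the transition state. The forecast of 2.40 Å for C5-C9 was exactly right, which counts as a hit. For the other new bond the same structure has a C3-C7 distance of 2.14 Å. The forecast of 2.15 Å for C3-C7 was 0.01 Å too long, which counts as a hit. The product structure shows a C5-C9 distance of 1.54 Å at the product end of the path and a C3-C7 distance of 1.52 Å.

Now take the motion that carries the system over the saddle point. C5-C9 makes up 34% of the stretching of the two forming bonds in the imaginary mode, and C3-C7 makes up 66% of the stretching of the two forming bonds in the imaginary mode.

What about the frontier orbitals of the two separate partners? Here the gap from the HOMO of partner A to the LUMO of partner B at B3LYP-D3(BJ)/def2-SVP, 6.2 eV, is smaller than the gap from the HOMO of partner B to the LUMO of partner A at B3LYP-D3(BJ)/def2-SVP, 7.2 eV.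

Before we look at electrons and bonds, a word on the definitions: bond orders are Wiberg bond orders in the IAO basis and charges are IAO charges, at B3LYP-D3(BJ)/def2-SVP. How much charge crosses between the partners? Partner A has given up 0.11 e of charge at the transition state, and partner B has taken up 0.11 e of charge at the transition state.

At the saddle point the two new bonds come with a C5-C9 bond order of 0.26 at the transition state and a C3-C7 bond order of 0.36. Around the old ring the calculation has a C1-C4 bond order of 1.44, a C5-C1 bond order of 1.40 and a C4-C3 bond order of 1.36. The triple bond of partner B comes with a C9-C7 bond order of 2.45.

How far have the new bonds come? C5-C9 has covered 27% of the way to its product bond order, and C3-C7 has covered 37% of the way to its product bond order. On average the two forming bonds stand at 32% of their change in bond order. On the look of the transition state as a whole, the blind forecast that the transition state would be central does not hold: this is an early transition state.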